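How high is the barrier for the motion of the saturated ring in this molecule? The structure is drawn here: `[CH2:8]1[C:1]([CH2:7][CH2:4][N:3]([CH2:9]C2C(Oc3c(C=2)cccc3)(C)C)[CH2:5]1)([C:6](=O)OC)[CH2:2]NC(=O)c1cc(cc(OC)c1)OC`. Energies and coordinates were taken from the neural network potential OrbMol v2. The moving part is the ring C8-C5-N3-C4-C7-C1, which closes through the bond from C1 to C8. The step is a piperidine ring passing out of its chair. N3 and C1 stand at opposite ends of this ring, and the sides C5-C8 and C4-C7 are each built from a pair of methylene groups. On N3 sits C9, a methylene that links the ring nitrogen to a benzopyran unit with a pair of methyl groups on its saturated carbon. C1 is a quaternary centre with two groups outside the ring. C6 is the carbonyl carbon of a methyl ester, and C2 is a methylene that leads through an amide nitrogen to a benzoyl group with a pair of methoxy groups on its aromatic ring. The drawing leaves the shape open. Which way do the groups on N3 and C1 point? What shape does the ring reach at the end of the step? Does the geometry at N3 change along the path? How far does the ring pucker at each point? In the chair, C9 on N3 is axial, C6 on C1 is axial and C2 on C1 is equatorial. The two minima are a chair and a twist-boat. The total of the bond angles around N3 is about 335° in the chair, 342° in the transition structure and about 335° in the twist-boat. The total pucker of the ring is 0.54 Å in the chair, 0.55 Å in the transition state and 0.75 Å in the twist-boat. The scale is gas-phase electronic energy, from the first minimum. The chair reaches the transition state over a barrier of 10.1 kcal/mol. The path was traced from a single starting conformer. The end lies 6.1 kcal/mol above the start. The twist-boat faces a barrier of 4.0 kcal/mol for the way back. The potential aims to copy ωB97M-V with def2-TZVPD. Whether this chair is the lower of the two was not computed. This is the first leg of a ring inversion; the way on to the other chair was not computed.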